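On seeing the two structures, the forecaster thought of a dipolar cycloaddition onto the double bond of a three-membered ring. The forecaster reasoned that this double bond would give way readily, so that the barrier should come out below the one it would assign to an ordinary alkene. For the two new bonds the forecaster argued that the carbon end of the dipole should be the better bonding terminus, so the carbon-carbon contact was expected to be the shorter of the two at the saddle point. The oxygen end was expected to stay further out, since the forecaster judged oxygen to be the less polarizable terminus. It reasoned that a strongly exergonic addition should push both distances out somewhat beyond what it would give a plain alkene. From the same exergonicity the forecaster concluded that the transition state should be early.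

Now the structures, for my own bookkeeping. The whole reaction with labels is `N#Cc1cccc([C:9]#[N+:3][O-:6])c1.C1[CH:1]=[CH:4]1>>N#Cc1cccc([C:9]2=[N:3][O:6][C@H:4]3C[C@@H:1]23)c1`. To fix the names: partner A is `N#Cc1cccc([C:9]#[N+:3][O-:6])c1`, which bears N3, O6 and C9, and partner B is `[CH:4]1=[CH:1]C1`, which bears C1 and C4. In partner A the chain C9, N3, O6 hangs on a benzene ring that also carries a cyano group, meta to the chain. Partner B is a ring of three carbons, and its third carbon is a methylene that takes no part. C9-C1 forms and O6-C4 forms. The product has a five-membered ring fused to the three-membered one. As drawn, C9-N3 drops to a double bond and C1-C4 drops to a single bond.

How many stages does the path have? In the calculation, the path has a single stage. The reacting atoms form a ring of five atoms at the saddle point, and the optimised structure has a single imaginary frequency of 410i cm-1.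

Geometry next. The carbon-carbon contact comes out as C9-C1 measuring 2.28 Å at the transition state. On that distance, the forecast of 2.25 Å for C9-C1 was 0.03 Å too short, which counts as a hit. For reference, the same bond ends as C9-C1 measuring 1.49 Å at the product end of the path. The optimised saddle point then shows O6-C4 measuring 2.43 Å at the transition state. The forecast of 2.45 Å for O6-C4 was 0.02 Å too long, which counts as a hit. This bond finishes as O6-C4 measuring 1.41 Å at the product end of the path.

How far have the bonds come in terms of bond order? A note on definitions: bond orders are Wiberg bond orders in the IAO basis and charges are IAO charges, at B3LYP-D3(BJ)/def2-SVP. Computed, C9-C1 stands at 22% of its change in bond order at the transition state, and O6-C4 stands at 17% of its change in bond order. For the pair, the two forming bonds have made 20% of their change in bond order on average. The old bonds at the same point show a bond order of 2.10 for C9-N3, a bond order of 1.70 for C1-C4 and a bond order of 1.45 for N3-O6. As for where the saddle point sits on the path, the blind forecast that the transition state would be early holds: this is an early transition state.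

Energies come now. The convention, written down once: the level is ωB97M-V/def2-TZVP//B3LYP-D3(BJ)/def2-SVP in the gas phase and the energies are given in free energy (low modes after Grimme, 1 atm), unless something else is named; a barrier is counted from the separated molecules. What does it cost to bend each partner into its saddle-point shape? In the decomposition, the 13.0 kcal/mol of electronic energy to distort partner A, the 3.7 kcal/mol of electronic energy to distort partner B and the electronic interaction energy of -11.5 kcal/mol between them add up to the barrier of 5.2 kcal/mol in electronic energy above the separated molecules at B3LYP-D3(BJ)/def2-SVP in the gas phase. The product side is reached with a reaction energy of -59.1 kcal/mol in free energy (low modes after Grimme, 1 atm) between the separate, relaxed molecules of the two sides at ωB97M-V/def2-TZVP//B3LYP-D3(BJ)/def2-SVP in the gas phase. For the climb itself the calculation gives a barrier of 22.0 kcal/mol in free energy (low modes after Grimme, 1 atm) above the separated molecules at ωB97M-V/def2-TZVP//B3LYP-D3(BJ)/def2-SVP in the gas phase. Set against that number, the blind forecast of 11.0 kcal/mol for the barrier in free energy (low modes after Grimme, 1 atm) above the separated molecules at ωB97M-V/def2-TZVP//B3LYP-D3(BJ)/def2-SVP in the gas phase was 11.0 kcal/mol too low.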